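`N[C:7](N/[C:5](N)=[CH:3]/O)=[O:6]`

Four atoms carry the whole change in this step: C7, C5, C3 and O6, which at the saddle point form a ring of four reacting atoms. In the reactant `N[C:7](N/[C:5](N)=[CH:3]/O)=[O:6]` they belong to two separate double bonds. C7 and O6 are the carbonyl group of a urea unit, with an amino group on C7. C5 and C3 are an alkene; C5 bears an amino group, C3 a hydroxyl group, and a bridging nitrogen joins C5 to C7. In the product `N[C@:7]12N[C@@:5]1(N)[C@@H:3](O)[O:6]2` two new bonds tie these units to each other: C7-C5 forms, and C3-O6 forms. C5-C3 drops to a single bond, and C7-O6 drops to a single bond as well. The bridging nitrogen already links C7 and C5, so the product holds a three-membered ring of that nitrogen and two carbons, and it shares one edge with a four-membered ring of three carbons and one oxygen.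

The saddle point and the minima on both sides of it were optimised at B3LYP-D3(BJ)/def2-SVP in the gas phase; the other levels discussed are single points on those structures. Two questions are open. How high is the barrier of such a closure? And how does the number differ when other levels are applied to the same set of structures?

The convention comes before any number: unless something else is named, an energy here is an electronic energy at B3LYP-D3(BJ)/def2-SVP in the gas phase, and a barrier is counted from the minimum at the reactant end of the path. For the barrier, the barrier in electronic energy above the minimum at the reactant end of the path in the gas phase, always with the saddle point and the minima on both sides as optimised at B3LYP-D3(BJ)/def2-SVP, comes to 94.9 kcal/mol at B3LYP-D3(BJ)/def2-SVP, 96.0 kcal/mol at M06-2X/def2-TZVP and 93.3 kcal/mol at ωB97M-V/def2-TZVP.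

The reaction energies belong in a paragraph of their own. The geometry's own level yields a reaction energy of 60.6 kcal/mol in electronic energy between the minima at the two ends of the path at B3LYP-D3(BJ)/def2-SVP in the gas phase. The second level in the series returns a reaction energy of 53.7 kcal/mol in electronic energy between the minima at the two ends of the path at M06-2X/def2-TZVP//B3LYP-D3(BJ)/def2-SVP in the gas phase. From the third comes a reaction energy of 52.8 kcal/mol in electronic energy between the minima at the two ends of the path at ωB97M-V/def2-TZVP//B3LYP-D3(BJ)/def2-SVP in the gas phase.

What remains are the shifts of the barrier against the geometry's own level, in the same order. In electronic energy in the gas phase, the change from B3LYP-D3(BJ)/def2-SVP to M06-2X/def2-TZVP//B3LYP-D3(BJ)/def2-SVP raises the barrier, counted from the minimum at the reactant end of the path, by 1.1 kcal/mol. In electronic energy in the gas phase, the change from B3LYP-D3(BJ)/def2-SVP to ωB97M-V/def2-TZVP//B3LYP-D3(BJ)/def2-SVP lowers the barrier, counted from the minimum at the reactant end of the path, by 1.6 kcal/mol.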